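Student: Here is the step, `C/[N:5]=[C:4](\c1ccc(-c2ccoc2)cc1)[N:6]=[N+:2]=[N-:7]>>C[n:5]1[c:4](-c2ccc(-c3ccoc3)cc2)[n:6][n:2][n:7]1`. How high is its barrier, and what does its transition state look like?

Tutor: On seeing the structures, the forecaster thought that the imine nitrogen N5 would attack the terminal azide nitrogen N7 with its lone pair. The step drawn here, read from left to right, is an azide-tetrazole ring closure.

Let us read the drawing slowly before going on with that thought. On the left, N5 carries the methyl group and is double-bonded to C4. C4 also carries a phenyl ring, and that phenyl ring bears a furan ring. The third neighbour of C4 is N6, the start of the azide chain N6, N2, N7, drawn with a formal plus charge on N2 and a formal minus charge on N7. The product on the right holds a five-membered ring of one carbon and four nitrogens. N5 keeps its methyl group in the product, and the furan ring is untouched in the drawing. The link that closes the ring is N5-N7, the one new bond, and no bond is drawn as broken. With the new ring in its Kekulé form, three other bonds, C4-N6, N5-C4 and N6-N2, change only in order.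

Now back to the forecaster. It reasoned that the azide chain would have to curl around until N7 came within reach of N5. The forecaster judged that the aryl group on C4 would have only a slight effect on the closure. It thought that the furan-bearing phenyl ring would act as a mild donor and that the lone pair on N5 would stay available. The methyl group on N5 was thought to help the attack. The forecaster concluded that these features would keep the barrier within the range it associated with five-atom closures. It expected the closure to release energy as the ring formed. That gain should put the transition state before the midpoint of bond formation, with the new bond still long. It also reasoned that the pi electrons would need heavy reorganisation. The forecaster concluded that the transition state would be central. It guessed one figure for the barrier and one length for N5-N7 at the transition state.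

Now we turn to the calculation. In what comes next, unless something else is named, an energy here is an electronic energy at B3LYP-D3(BJ)/def2-TZVP on geometries from B3LYP-D3(BJ)/def2-SVP in the gas phase, and a barrier is counted from the reactant at its lowest located minimum. For the height of the climb, the barrier in electronic energy above the reactant at its lowest located minimum in the gas phase, always with the saddle point and the minima on both sides as optimised at B3LYP-D3(BJ)/def2-SVP, comes to 13.0 kcal/mol at B3LYP-D3(BJ)/def2-SVP, 13.8 kcal/mol at PBE0-D3(BJ)/def2-TZVP, 14.2 kcal/mol at ωB97X-D/6-311+G(d,p), 14.3 kcal/mol at ωB97X-D/def2-SVP and 13.7 kcal/mol at B3LYP-D3(BJ)/def2-TZVP. The blind forecast of 18.0 kcal/mol for the barrier in electronic energy above the reactant at its lowest located minimum at B3LYP-D3(BJ)/def2-TZVP//B3LYP-D3(BJ)/def2-SVP in the gas phase came out 4.3 kcal/mol too high. The balance of the whole step is a -16.7 kcal/mol reaction energy in electronic energy between the separate, relaxed molecules of the two sides at B3LYP-D3(BJ)/def2-TZVP//B3LYP-D3(BJ)/def2-SVP in the gas phase.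

Next comes the geometry: how close do N5 and N7 stand at the top of the climb? The optimised structure has N5-N7 at 2.20 Å at the transition state. The forecast of 2.05 Å for N5-N7 came out 0.15 Å too short, which counts as a hit. For scale, the same path has N5-N7 at 1.35 Å at the product end of the path.

Now for the electrons. The charges are IAO charges and the bond orders are of Wiberg's kind, in the IAO basis, at B3LYP-D3(BJ)/def2-SVP. The two nitrogens that meet carry charges too: the calculation has N5 with a charge of -0.32 e at the reactant end of the path, then N5 with a charge of -0.25 e at the transition state. Its partner shows N7 with a charge of -0.13 e at the reactant end of the path, then N7 with a charge of -0.08 e at the transition state.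

How far have the bonds come by the top of the climb? The optimised structure has an N5-N7 bond order of 0.32, alongside an N2-N7 bond order of 2.20. The chain and the imine carbon show a C4-N6 bond order of 1.08 and an N5-C4 bond order of 1.73. N5-N7 stands at 23% of its change in bond order. As to the position of the transition state on the path, the blind forecast that the transition state would be central does not hold: the saddle point is early.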